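In `c1cncc([C:8]2([N+:9](=[O:7])[O-:6])CCC[CH2:4]2)c1>>[O:7]=[N:9][OH:6].c1cncc([C:8]2=[CH:4]CCC2)c1`, H4-O6 forms, while H4-C4 and C8-N9 break. In the same step, C4-C8 rises to a double bond. As drawn, from left to right, this step is a five-centre loss of nitrous acid from a nitroalkane. The reactant is a single molecule, and its carbocycle has five ring atoms. C8 carries the pyridine ring and the nitro group, which is attached through N9. C4 is the ring neighbour of C8 and holds H4. O6, one of the two oxygen atoms on N9, takes up H4, and N9 departs from C8 with both oxygen atoms as nitrous acid.

How high is the saddle point of this step? From which starting point is that height counted? How does the number move when the level of theory is exchanged on the same structures, and how when a continuum solvent surrounds them? An energy needs its convention, stated once. Unless the sentence names something else, read every energy as electronic energy at ωB97M-V/def2-TZVP on geometries from B3LYP-D3(BJ)/def2-SVP in the gas phase and every barrier as measured from the reactant at its lowest located minimum. The climb from the reactant to the saddle point amounts to a barrier of 41.1 kcal/mol at ωB97M-V/def2-TZVP//B3LYP-D3(BJ)/def2-SVP in the gas phase, in electronic energy, above the reactant at its lowest located minimum.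

One molecule enters this step, so every count here begins from that one molecule. The minimum at the reactant end of the path is a starting point of its own, and from there the calculation finds a barrier of 41.1 kcal/mol at ωB97M-V/def2-TZVP//B3LYP-D3(BJ)/def2-SVP in the gas phase, in electronic energy, above the minimum at the reactant end of the path.

The next variable is the level of theory, with the geometries held fixed. What does each level give for the same saddle point and the same minima? Level after level on the same structures (the saddle point and the minima on both sides, from B3LYP-D3(BJ)/def2-SVP), the barrier in electronic energy above the reactant at its lowest located minimum in the gas phase reads 36.8 kcal/mol at B3LYP-D3(BJ)/def2-SVP, 40.5 kcal/mol at ωB97X-D/6-311+G(d,p), 40.4 kcal/mol at ωB97X-D/def2-TZVP and 41.1 kcal/mol at ωB97M-V/def2-TZVP. The geometry's own level then serves as a yardstick. With B3LYP-D3(BJ)/def2-SVP as the reference, ωB97X-D/6-311+G(d,p)//B3LYP-D3(BJ)/def2-SVP gives a barrier, counted from the reactant at its lowest located minimum, that is 3.7 kcal/mol higher, in electronic energy in the gas phase. A second shift belongs to the next level in that row: with B3LYP-D3(BJ)/def2-SVP as the reference, ωB97X-D/def2-TZVP//B3LYP-D3(BJ)/def2-SVP gives a barrier, counted from the reactant at its lowest located minimum, that is 3.6 kcal/mol higher, in electronic energy in the gas phase.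

The last variable is the surrounding medium, treated as a continuum. Two solvents enter the calculation, each through two continuum models, and all four shifts belong to the geometry's own level. How far does the count move in each? In the first solvent, the barrier, counted from the reactant at its lowest located minimum, falls by 1.5 kcal/mol on the way from the gas phase into a conductor-like polarizable continuum model of acetonitrile, at B3LYP-D3(BJ)/def2-SVP, in electronic energy; with the second model, the barrier, counted from the reactant at its lowest located minimum, falls by 1.5 kcal/mol on the way from the gas phase into the SMD (solvation model based on density) continuum model of acetonitrile, at B3LYP-D3(BJ)/def2-SVP, in electronic energy. Then comes the second solvent: the barrier, counted from the reactant at its lowest located minimum, moves by 0.8 kcal/mol on the way from the gas phase into a conductor-like polarizable continuum model of toluene, at B3LYP-D3(BJ)/def2-SVP, in electronic energy: the two values count as about the same; with the second model, the barrier, counted from the reactant at its lowest located minimum, moves by 0.9 kcal/mol on the way from the gas phase into the SMD (solvation model based on density) continuum model of toluene, at B3LYP-D3(BJ)/def2-SVP, in electronic energy: the two values count as about the same.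

Where does the step lead? Nitrous acid `O=NO` and the cyclopentene `[CH:4]1=[C:8](c2cccnc2)CCC1` stand on the right of the arrow, with the pyridine ring still on C8. The step carries a 12.5 kcal/mol reaction energy at B3LYP-D3(BJ)/def2-SVP in the gas phase, in electronic energy, between the minima at the two ends of the path. The step shows a 10.2 kcal/mol reaction energy at ωB97M-V/def2-TZVP//B3LYP-D3(BJ)/def2-SVP in the gas phase, in electronic energy, between the minima at the two ends of the path.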